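`C=C/[CH:6]=[N+:2](/C)[O-:5].N#C/[CH:3]=[CH:4]\C#N`

The ring to watch at the saddle point has five atoms, C6, N2, O5, C4 and C3, and they come from the two molecules of this step: `C=C/[CH:6]=[N+:2](/C)[O-:5].N#C/[CH:3]=[CH:4]\C#N>>C=C[C@@H:6]1[N:2](C)[O:5][C@H:4](C#N)[C@@H:3]1C#N`. The step drawn here, read from left to right, is a 1,3-dipolar cycloaddition of a nitrone to an alkene.

Reading the drawing from the left, C6 carries the vinyl group and is double-bonded to N2. N2 carries the methyl group and the positive formal charge, and O5 carries the negative one. In the partner, C3 and C4 are joined by a double bond, and each of them bears a cyano group. The new bonds are C6-C3 and O5-C4. C6-N2 drops to a single bond, and C3-C4 drops to a single bond. The product is a five-membered ring with the vinyl group still on C6. The saddle point here is the exo one, with cyano as the reference group.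

When I read a barrier in a paper, I want the level beside it. The saddle point and the minima on both sides were optimised at B3LYP-D3(BJ)/def2-SVP in the gas phase. The other two levels, B3LYP-D3(BJ)/6-31G(d) and M06-2X/6-31G(d), are single points on those geometries. How far does the barrier shift from one level to the next? How high is it at each level? And what does each level give for the whole step?

Unless the sentence names something else, read every energy as electronic energy at B3LYP-D3(BJ)/def2-SVP in the gas phase and every barrier as measured from the separated molecules.

The shifts come first. Set against B3LYP-D3(BJ)/def2-SVP, B3LYP-D3(BJ)/6-31G(d)//B3LYP-D3(BJ)/def2-SVP moves the barrier, counted from the separated molecules, by 0.7 kcal/mol: the two values count as about the same; both barriers are in electronic energy in the gas phase. The remaining level is a different case: set against B3LYP-D3(BJ)/def2-SVP, M06-2X/6-31G(d)//B3LYP-D3(BJ)/def2-SVP lowers the barrier, counted from the separated molecules, by 2.2 kcal/mol; both barriers are in electronic energy in the gas phase.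

Now the barriers themselves. On the geometries optimised at B3LYP-D3(BJ)/def2-SVP, the saddle point's and those of the minima on both sides, the barrier in electronic energy above the separated molecules in the gas phase comes to 6.9 kcal/mol at B3LYP-D3(BJ)/def2-SVP, 6.2 kcal/mol at B3LYP-D3(BJ)/6-31G(d) and 4.7 kcal/mol at M06-2X/6-31G(d).

Then comes the whole step, from the two starting molecules to the ring product. The calculation puts it at a -17.2 kcal/mol reaction energy between the separate, relaxed molecules of the two sides, in electronic energy at B3LYP-D3(BJ)/def2-SVP in the gas phase. The second level in our order has a -18.7 kcal/mol reaction energy between the separate, relaxed molecules of the two sides, in electronic energy at B3LYP-D3(BJ)/6-31G(d)//B3LYP-D3(BJ)/def2-SVP in the gas phase. The third level has a -29.6 kcal/mol reaction energy between the separate, relaxed molecules of the two sides, in electronic energy at M06-2X/6-31G(d)//B3LYP-D3(BJ)/def2-SVP in the gas phase.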